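`C=C1[C-:3](C)[C@@H:5](N)[N+:8]1=C`

Student: How far does the barrier of this ring opening depend on the level at which it is evaluated?

Tutor: Begin with the bonds. C5-N8 breaks, and C3-C5 rises to a double bond. That is the whole step as drawn: `C=C1[C-:3](C)[C@@H:5](N)[N+:8]1=C>>C=C(/[C:3](C)=[CH:5]/N)[N:8]=C`. In the reactant `C=C1[C-:3](C)[C@@H:5](N)[N+:8]1=C` a four-membered ring holds C3, C5, N8 and the carbon that carries the exocyclic methylene group. C3 bears a methyl group and a formal negative charge. C5 bears the amino group. N8 bears a formal positive charge and a double bond to a methylene carbon outside the ring. Once the ring bond between C5 and N8 is gone, the two formal charges are gone as well, and what remains is the open chain `C=[N:8]C(=C)/[C:3](C)=[CH:5]/N`, with the amino group at one end of the new double bond and N8 still attached to the carbon that carried the exocyclic methylene group.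

So much can be read from the drawings. Now we need energies, and for those a convention: the level is B3LYP-D3(BJ)/def2-SVP in the gas phase and the energies are given in electronic energy, unless something else is named; a barrier is counted from the minimum at the reactant end of the path. The saddle point and the minima on both sides of it were optimised there, and the two other levels are single points on those structures.

Two questions are open. What does each change of level do to the barrier? And how high is the barrier at each of the three levels?

Take the shifts in turn. For the M06-2X single points, going from B3LYP-D3(BJ)/def2-SVP to M06-2X/def2-TZVP//B3LYP-D3(BJ)/def2-SVP, in electronic energy in the gas phase, raises the barrier, counted from the minimum at the reactant end of the path, by 1.1 kcal/mol. For the ωB97M-V single points, going from B3LYP-D3(BJ)/def2-SVP to ωB97M-V/def2-TZVP//B3LYP-D3(BJ)/def2-SVP, in electronic energy in the gas phase, moves the barrier, counted from the minimum at the reactant end of the path, by 0.6 kcal/mol, which counts as about the same.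

Now the barriers themselves, in the same order of levels. For the opening of the ring, keeping the structures of the saddle point and of the minima on both sides as B3LYP-D3(BJ)/def2-SVP gave them, the barrier in electronic energy above the minimum at the reactant end of the path in the gas phase is 2.3 kcal/mol at B3LYP-D3(BJ)/def2-SVP, 3.5 kcal/mol at M06-2X/def2-TZVP and 3.0 kcal/mol at ωB97M-V/def2-TZVP.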